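`CC(C)/[CH:9]=[S+:2]/[O-:4].CC[C:5](C)=[CH2:8]>>CC[C@@:5]1(C)[C@H:9](C(C)C)[S:2][O:4][CH2:8]1`

`CC(C)/[CH:9]=[S+:2]/[O-:4].C[C:5](C(F)(F)F)=[CH2:8]>>CC(C)[C@@H:9]1[S:2][O:4][CH2:8][C@@:5]1(C)C(F)(F)F`

Read from left to right, both reactions drawn here are of one class: each is a 1,3-dipolar cycloaddition of a sulfine (a thiocarbonyl oxide) to an alkene.

One group separates the two structures: on C5 of the alkene, the ethyl member carries an ethyl group and the trifluoromethyl member a trifluoromethyl group. The sulfine is the same in both members. Its C9 bears a hydrogen and an isopropyl group and is doubly bonded to S2, which has a positive formal charge; O4, singly bonded to S2, has a negative one. Each alkene has its double bond between C5 and C8. C8 is a methylene end, and C5 also carries a methyl group. The bond changes are drawn alike for both reactions. Two bonds form, C9-C5 and O4-C8, and no bond is drawn as breaking outright. C9-S2 drops to a single bond, and C5-C8 does the same. The varied group therefore sits directly on a reacting atom, C5, which gains the new bond to C9. Each product is a neutral five-membered ring running from C5 through C9, S2, O4 and C8 back to C5. In it, C5 holds the methyl group and the varied group, and C9 holds its hydrogen and the isopropyl group.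

For either member a barrier is the height above the separated molecules; every barrier below is an electronic energy at B3LYP-D3(BJ)/def2-SVP; no structure is optimised anew in the solvent model: the geometries are the gas-phase ones; two barriers that lie 1.0 kcal/mol or less apart count as too close to call. The ethyl member comes to a barrier of 12.4 kcal/mol in the gas phase, the trifluoromethyl member to one of 8.5 kcal/mol; the gap is 3.9 kcal/mol, and the lower barrier is the trifluoromethyl member's. The barriers in a conductor-like polarizable continuum model of acetonitrile are 14.6 kcal/mol for the ethyl member and 11.6 kcal/mol for the trifluoromethyl member; the trifluoromethyl member's is the lower by 3.0 kcal/mol. From the gas phase to the conductor-like model of acetonitrile the ethyl member's barrier moves by +2.2 kcal/mol and the trifluoromethyl member's by +3.1 kcal/mol; with its sign, as the trifluoromethyl member's barrier less the ethyl member's, the gap reads -3.9 kcal/mol and then -3.0 kcal/mol: a move of 0.9 kcal/mol. Across 436 counted pairs of 356 reactions in this class, 2.2 kcal/mol is the median size of a barrier's move and 0.7 kcal/mol that of a gap's; eight of ten gaps move by 1.1 kcal/mol or less; of the 297 pairs whose gap is called in the gas phase, the order in the conductor-like model of acetonitrile is the same in 252, the reverse in none and too close to call in 45; this pair is among those counted. Turning to a further pair of the class, what the gap is in the gas phase serves as the estimate in the conductor-like model of acetonitrile, and eight of ten stay within 1.1 kcal/mol of that; against a gap's 0.7 kcal/mol, a barrier's own median move is 2.2 kcal/mol: twice as much or more; the 1.1 kcal/mol comes from the spread of the gaps' moves and says nothing of the error of the continuum model. The gap of this pair moves by 0.9 kcal/mol, which lies within the 1.1 kcal/mol that covers eight cases of ten; and the order stands: the lower barrier is the trifluoromethyl member's in the gas phase and in the conductor-like model of acetonitrile.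

How often such an estimate holds was counted on some computed cases of the class; for further cases it may hold less often.

A basis as small as def2-SVP describes oxidised sulfur poorly. Outside that comparison, on the same geometries, the more reliable ωB97M-V/def2-TZVP gives gas-phase barriers of 24.0 kcal/mol for the ethyl member and 20.8 kcal/mol for the trifluoromethyl member.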